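On the left of `CC(C)/[CH:8]=[S+:3]/[O-:7].c1csc([CH:6]=[CH2:2])c1>>CC(C)[C@H:8]1[S:3][O:7][C@@H:6](c2cccs2)[CH2:2]1`, C8 carries an isopropyl group and a hydrogen and is double-bonded to S3. S3 carries O7, with the formal plus charge on S3 and the formal minus charge on O7. The alkene has a thiophene ring on C6, and C2 is its methylene end.

The step drawn here, read from left to right, is a 1,3-dipolar cycloaddition of a sulfine (a thiocarbonyl oxide) to an alkene.

Which bonds change? Two bonds form, C8-C2 and O7-C6. C8-S3 drops to a single bond, and C2-C6 drops to a single bond. The product is a ring of five atoms.

How hard should the step be? The forecaster reasoned that the sulfine carbon C8 is the electrophilic end of the dipole, and that C2 is the nucleophilic end of the alkene. It reasoned that the thiophene ring should stabilise positive charge at C6 and should lower the barrier against an unactivated alkene. The forecaster thought that the isopropyl group on C8 would add some resistance.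

How much energy should the step release? The forecaster reasoned that trading two pi bonds for two sigma bonds should make the step clearly downhill. It argued that lost conjugation between the vinyl group and the thiophene ring should pay back part of that gain, and that closing the ring should do the same.

Now for the energies. Barriers are counted from the separated molecules; unless something else is named they are given in electronic energy, in the gas phase, at ωB97M-V/def2-TZVP//B3LYP-D3(BJ)/def2-SVP. For the climb, the calculation gives a barrier in electronic energy above the separated molecules at ωB97M-V/def2-TZVP//B3LYP-D3(BJ)/def2-SVP in the gas phase that comes to 16.1 kcal/mol. The blind forecast of 16.0 kcal/mol for the barrier in electronic energy above the separated molecules at ωB97M-V/def2-TZVP//B3LYP-D3(BJ)/def2-SVP in the gas phase lies 0.1 kcal/mol under the calculated value and counts as a hit.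

Where else can the count begin? The two partners can form a complex, and that minimum at the reactant end of the path is a starting point of its own. From it the calculation reaches a barrier in electronic energy above the complex of the two partners at ωB97M-V/def2-TZVP//B3LYP-D3(BJ)/def2-SVP in the gas phase that comes to 22.2 kcal/mol. The two zeros can be compared at the geometry's own level as well. Counted from the complex of the two partners the barrier in electronic energy at B3LYP-D3(BJ)/def2-SVP in the gas phase is 9.9 kcal/mol higher than counted from the separated molecules. Keep basis-set superposition in mind: with a double-zeta basis, partners that sit close use each other's basis functions, so the complex and the saddle point both come out a few kcal/mol too low relative to the separated molecules.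

What do other levels make of the same structures? With the saddle point and the minima on both sides kept as optimised at B3LYP-D3(BJ)/def2-SVP, the barrier in electronic energy above the separated molecules in the gas phase comes to 3.6 kcal/mol at B3LYP-D3(BJ)/def2-SVP, 9.4 kcal/mol at M06-2X/6-31G(d), 3.4 kcal/mol at PBE0-D3(BJ)/def2-SVP, 13.7 kcal/mol at ωB97X-D/6-311+G(d,p) and 16.1 kcal/mol at ωB97M-V/def2-TZVP. Each of them can be set against the geometry's own level. In electronic energy in the gas phase, the change from B3LYP-D3(BJ)/def2-SVP to M06-2X/6-31G(d)//B3LYP-D3(BJ)/def2-SVP raises the barrier, counted from the separated molecules, by 5.8 kcal/mol. In electronic energy in the gas phase, the change from B3LYP-D3(BJ)/def2-SVP to PBE0-D3(BJ)/def2-SVP//B3LYP-D3(BJ)/def2-SVP moves the barrier, counted from the separated molecules, by 0.2 kcal/mol, which counts as about the same. In electronic energy in the gas phase, the change from B3LYP-D3(BJ)/def2-SVP to ωB97X-D/6-311+G(d,p)//B3LYP-D3(BJ)/def2-SVP raises the barrier, counted from the separated molecules, by 10.1 kcal/mol.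

Where does the step lead? The calculation finds a reaction energy in electronic energy between the separate, relaxed molecules of the two sides at ωB97M-V/def2-TZVP//B3LYP-D3(BJ)/def2-SVP in the gas phase that comes to -34.7 kcal/mol. The blind forecast of -36.0 kcal/mol for the reaction energy in electronic energy between the separate, relaxed molecules of the two sides at ωB97M-V/def2-TZVP//B3LYP-D3(BJ)/def2-SVP in the gas phase lies 1.3 kcal/mol under the calculated value and counts as a hit. The path shows a reaction energy in electronic energy between the minima at the two ends of the path at ωB97M-V/def2-TZVP//B3LYP-D3(BJ)/def2-SVP in the gas phase that comes to -26.3 kcal/mol. The geometry's level gives a reaction energy in electronic energy between the minima at the two ends of the path at B3LYP-D3(BJ)/def2-SVP in the gas phase that comes to -30.3 kcal/mol.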